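`O=[C-:3]/[CH:9]=[CH:6]\[N+:7](=[CH2:2])[CH3:5]`

The bond C5-C3 has to form and the bond C5-N7 has to break in `O=[C-:3]/[CH:9]=[CH:6]\[N+:7](=[CH2:2])[CH3:5]>>O=[C:3](/[CH:9]=[CH:6]\[N:7]=[CH2:2])[CH3:5]`. What changes in this step is this: a carbon-carbon bond forms and a carbon-nitrogen bond breaks; the class of this step holds steps that start from one molecule, taken from a public data set and computed anew, that share one pattern of such changes with it. The class takes in which changing bonds share an atom and leaves out all else in a structure; in size the members go up to 10 non-hydrogen atoms.

The starting molecule `[CH2:2]=[N+:7]([CH3:5])/[CH:6]=[CH:9]\[C-:3]=O` is an open chain with seven non-hydrogen atoms, drawn with two formal charges of opposite sign and no net charge. At one end stands C3, which carries the formal negative charge, bears no hydrogen, and is bonded to a doubly bonded oxygen and to C9. C9 and C6 each bear one hydrogen and are joined by a double bond, drawn with C3 and N7 on the same side of it. N7 carries the formal positive charge and has three carbon neighbours: C6, the methylene end C2 through a double bond, and the methyl carbon C5. C5 bears three hydrogens, and N7 is its one non-hydrogen neighbour. C9 and C6 stand between C3 and N7, so the methyl group has to pass from the nitrogen to a carbon three bonds away along the chain. The product `[CH2:2]=[N:7]/[CH:6]=[CH:9]\[C:3]([CH3:5])=O` is drawn with no formal charges. In it, C5-C3 is the new bond: C3 is now the carbonyl carbon of a methyl ketone, and N7 is an imine nitrogen bonded to C6 and C2.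

Geometries from B3LYP-D3(BJ)/def2-SVP; on them electronic energies in the gas phase, barriers from the minimum at the reactant end of the path. 42.9 kcal/mol at M06-2X/def2-TZVP, 41.6 kcal/mol at ωB97M-V/def2-TZVP: this step's barrier moves by -1.3 kcal/mol between the two. That move has a median of -0.4 kcal/mol in its class (155 steps computed alike) and runs from -1.3 kcal/mol to +1.2 kcal/mol in eight of ten: this step lies at the lower edge of that span. A small median move, -0.4 kcal/mol: the allowance is what to mind; what carries over to a next step computed alike is the barrier at M06-2X/def2-TZVP plus the class's median, with an allowance of 1.6 kcal/mol, as an estimate of the barrier at ωB97M-V/def2-TZVP: it held in eight of ten or more of these steps. Left as it stands, this step's 42.9 kcal/mol at M06-2X/def2-TZVP lies 1.3 kcal/mol from its barrier at ωB97M-V/def2-TZVP; adding the median gives 42.5 kcal/mol and leaves 0.9 kcal/mol: within the allowance. This step is one of the 155 steps counted.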